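Look with me at what sits around the nitrogen in this reactant: `C[C:2](C)=[N+:8]([O-:4])[CH2:5]C`. N8 carries a formal positive charge and has three neighbours. O4 is bonded to it by a single bond and carries a formal negative charge. C5 is the methylene carbon of an ethyl group. C2 is double-bonded to N8 and bears two methyl groups.

Which other atom can C5 be bonded to in a product? You have two answers, and they are the two channels.

Channel 1 is drawn as `C[C:2](C)=[N+:8]([O-:4])[CH2:5]C>>C[C:2](C)([N:8]=[O:4])[CH2:5]C`. C2-C5 forms and C5-N8 breaks. N8-O4 rises to a double bond, and C2-N8 drops to a single bond. In the product, C2 carries the two methyl groups, the ethyl group and a nitrogen that is double-bonded to oxygen.

Channel 2 is drawn as `CC(C)=[N+:8]([O-:4])[CH2:5]C>>CC(C)=[N:8][O:4][CH2:5]C`. C5-O4 forms and C5-N8 breaks. In the product the carbon-nitrogen double bond remains, O4 stands between N8 and the ethyl group, and neither formal charge is left.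

What would you say from these drawings alone? A blind forecast was made here, with no number in hand. The forecaster reasoned that C5 would become carbocation-like at the saddle point. It reasoned that the negatively charged O4 would be ideally placed to capture that carbon. It thought that charge would be neutralised in channel 2, and that the relief of the formal charges would help that transition state. The forecaster judged the neutral product of channel 2 to be a comfortable arrangement.

For channel 1 the forecaster argued differently. To the forecaster, C2 was electrophilic and would not welcome an incoming cationic fragment. It expected a poorly stabilised three-centre arrangement at that saddle point. It thought that the product of channel 1 would be a weaker sink, and that this transition state would gain less from product character. The two methyl groups on C2 were thought by the forecaster to raise that transition state further. The forecaster expected that channel 2 would have the lower barrier, and it guessed a size for the gap.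

The energies are the RGD1 data set's own, at B3LYP-D3/TZVP; the set assigned each saddle point to its reaction with a trained classifier and reports no path followed from any of them at a DFT level; bond orders and charges are ours, at B3LYP-D3(BJ)/def2-SVP on the data set's geometries. Unless something else is named, an energy here is an electronic energy at B3LYP-D3/TZVP in the gas phase, and a barrier is counted from the reactant as the data set optimised it on its own. On the two barriers: the blind forecast that channel 2 would have the lower barrier does not hold: the barrier in electronic energy at B3LYP-D3/TZVP in the gas phase (above the reactant as the data set optimised it on its own) on channel 1, 51.4 kcal/mol, is lower than that on channel 2, 65.9 kcal/mol. The blind forecast of 8.0 kcal/mol for the gap by which channel 2 would lie below the other, both barriers taken in electronic energy at B3LYP-D3/TZVP in the gas phase (above the reactant as the data set optimised it on its own), came out 22.5 kcal/mol too large.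

Now go to the saddle points themselves. How far has each bond come? The charges are IAO charges and the bond orders are of Wiberg's kind, in the IAO basis, at B3LYP-D3(BJ)/def2-SVP on the data set's geometries. At the saddle point of channel 1, three of the four atoms C2, C5, N8 and O4 form a ring, and a bond that changes lies outside it. For channel 1 the calculation finds that C2-C5 has made 33% of its change in bond order at the transition state of channel 1, and C5-N8 has made 60% of its change in bond order. Turn to channel 2: C5-O4 has made 33% of its change in bond order at the transition state of channel 2, and C5-N8 has made 53% of its change in bond order. Where does each saddle point stand between its reactant and its product? The transition state is central in both channels.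

Now set the two channels side by side. Channel 1 has the lower barrier of the two channels told here. In numbers, the barrier in electronic energy at B3LYP-D3/TZVP in the gas phase (above the reactant as the data set optimised it on its own) of channel 2 lies 14.5 kcal/mol above that of channel 1.

What sets the two saddle points apart? Take each one's pair of bonds: C5-N8 is further along than C2-C5 at the transition state of channel 1, and C5-N8 is further along than C5-O4 at the transition state of channel 2. Both channels break C5-N8. Put that one bond from each channel next to the other: the share of its change in bond order that C5-N8 has made at the transition state of channel 2, 53%, is smaller than that at the transition state of channel 1, 60%. And the products, how do the two channels compare there? In the calculation, the reaction energy in electronic energy at B3LYP-D3/TZVP in the gas phase (between the molecules of the two sides, each as the data set optimised it on its own) on channel 1, 6.9 kcal/mol, is higher than that on channel 2, -6.1 kcal/mol.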